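`CC(C)C[C:4]1=[CH:7][CH2:2][S:1](=O)(=O)[CH2:9][CH:3]=[CH:6]1`

Look at what sits on S1 and next to it in this drawing, and keep it in front of you: `CC(C)C[C:4]1=[CH:7][CH2:2][S:1](=O)(=O)[CH2:9][CH:3]=[CH:6]1>>CC(C)C/[C:4]([CH:7]=[CH2:2])=[CH:6]/[CH:3]=[CH2:9].O=[S:1]=O`. As drawn, from left to right, this step is a cheletropic loss of sulfur dioxide from a 2,7-dihydrothiepine 1,1-dioxide to a hexa-1,3,5-triene whose middle double bond is cis along the chain. On the left, S1 carries two oxygens and stands between C2 and C9, and each of these two carbons is a methylene group. Which neighbours come next? C2 is joined to C7 and C9 to C3, and C7 and C3 each bear one hydrogen. Where is the substituent? The isobutyl group stands on C4, a carbon with no hydrogen, bonded to C7 and C6. How large is the ring? It counts seven atoms. What is gone on the right? C2-S1 breaks and C9-S1 breaks, and S1 stands apart with its two oxygens as sulfur dioxide. And the carbons? They now make an open chain of six, reading C2, C7, C4, C6, C3, C9. C2-C7 rises to a double bond, C4-C6 rises to a double bond and C3-C9 rises to a double bond, while C7-C4 drops to a single bond and C6-C3 drops to a single bond.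

Each reaction energy is taken between the separate, relaxed molecules of the two sides; only the level of the energy changes: the geometries are those of B3LYP-D3(BJ)/def2-SVP; electronic energies in the gas phase are used throughout. At B3LYP/def2-SVP this step's reaction energy is 2.4 kcal/mol; at B3LYP-D3(BJ)/def2-SVP it is 12.9 kcal/mol; the shift is +10.5 kcal/mol. For this class (137 counted steps), shifts run from +8.4 kcal/mol to +9.9 kcal/mol in eight cases of ten, with a median of +8.9 kcal/mol; this step, one of those counted, lies over that span. For a further step in this class, add 8.9 kcal/mol to the value at B3LYP/def2-SVP, and the result estimates its reaction energy at B3LYP-D3(BJ)/def2-SVP; the margin is 1.0 kcal/mol, that span's farthest reach from its median; the margin tells how well the one level can stand in for the other in this class, not how accurate either is. This step by the rule: 2.4 kcal/mol plus 8.9 kcal/mol comes to 11.3 kcal/mol, where B3LYP-D3(BJ)/def2-SVP gives 12.9 kcal/mol; 1.6 kcal/mol apart, outside the margin. B3LYP-D3(BJ)/def2-SVP puts this step's reaction energy too low: on the same geometries ωB97M-V/def2-TZVP gives +20.7 kcal/mol.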